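Question: which bonds change in the step drawn here, and how high is its barrier? In `COC(=O)[C@H]1[C@@H](S(C)(=O)=O)[C@@H:6]2[N:8]=[N:5][C@H:9]1[CH:2]=[N:1]2>>COC(=O)[C@H]1[C@@H](S(C)(=O)=O)[CH:6]=[N:1][CH:2]=[CH:9]1.[N:5]#[N:8]`, a methyl ester group stands on the carbon next to C9 and a methylsulfonyl group on the carbon next to C6, and these two carbons are bonded to each other. As drawn, from left to right, this step is a retro-Diels-Alder loss of dinitrogen from the bicyclic adduct of an azine and an alkene. The reactant `COC(=O)[C@H]1[C@@H](S(C)(=O)=O)[C@H:6]2[N:1]=[CH:2][C@@H:9]1[N:5]=[N:8]2` is a bicycle with three two-atom bridges between the bridgehead carbons C6 and C9, each of which bears one hydrogen. One bridge is the pair of carbons with the two groups. The second is N8 and N5, joined by a double bond, with N8 on C6 and N5 on C9. The third is N1 and C2, also joined by a double bond, with N1 on C6 and C2, which bears one hydrogen, on C9. The step breaks two bonds, C9-N5 and N8-C6, and the bridge of N5 and N8 leaves as `[N:5]#[N:8]`, in which N5-N8 rises to a triple bond. In the bridge of N1 and C2, N1-C2 drops to a single bond, while C6-N1 and C9-C2 each rise to a double bond. What remains is `COC(=O)[C@@H]1[CH:9]=[CH:2][N:1]=[CH:6][C@@H]1S(C)(=O)=O`, a single six-membered ring of five carbons and N1. Gas phase, electronic energies, barriers from the reactant at its lowest located minimum; the geometries come from B3LYP-D3(BJ)/def2-SVP. At B3LYP-D3(BJ)/def2-SVP this step's barrier is 10.5 kcal/mol, at ωB97M-V/def2-TZVP 14.2 kcal/mol: a move by +3.7 kcal/mol. The class's own record, 376 steps computed alike: a median move of +3.3 kcal/mol, eight of ten from +2.8 kcal/mol to +3.8 kcal/mol: this step lies inside that span. What carries over to a next step computed alike is the barrier at B3LYP-D3(BJ)/def2-SVP plus the class's median, with an allowance of 0.5 kcal/mol, as an estimate of the barrier at ωB97M-V/def2-TZVP: it held in eight of ten or more of these steps. With nothing added this step's barriers at B3LYP-D3(BJ)/def2-SVP and at ωB97M-V/def2-TZVP lie 3.7 kcal/mol apart; once the median is added the distance is 0.4 kcal/mol (the sum: 13.8 kcal/mol): within the allowance. This step is itself among the 376 steps counted.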